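`[CH:2]#[N+:6][O-:1].C[C:8](C)=[CH2:4]>>C[C:8]1(C)[CH:2]=[N:6][O:1][CH2:4]1`

`Fc1ccc([C:2]#[N+:6][O-:1])cc1.C[C:8](C)=[CH2:4]>>C[C:8]1(C)[C:2](c2ccc(F)cc2)=[N:6][O:1][CH2:4]1`

Each of the two reactions drawn here, read from left to right, is a 1,3-dipolar cycloaddition of a nitrile oxide to an alkene.

Both the hydrogen member and the 4-fluorophenyl member start from the same alkene and make the same bonds. In that alkene, C8 carries two methyl groups and is double-bonded to C4, a methylene end. The other partner is the nitrile oxide, a chain of three atoms: C2 is triple-bonded to N6, and N6 is singly bonded to O1, with a formal plus charge on N6 and a formal minus charge on O1. Two new bonds form: C2-C8 and O1-C4. The carbon end of the chain thus joins the alkene carbon with the methyl groups, and the oxygen end joins the methylene end. C2-N6 drops to a double bond and C8-C4 drops to a single bond. No bond breaks as drawn. The one group that is changed sits directly on C2, an atom that takes a new bond: the hydrogen member has a hydrogen there, and the 4-fluorophenyl member has a benzene ring with fluorine opposite the point of attachment. Each product is a five-membered ring of O1, C4, C8, C2 and N6, in that order. C8 bears the two methyl groups, and C2 is double-bonded to N6 and still carries its hydrogen or its 4-fluorophenyl group.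

The zero of both barriers is the separated molecules; the geometries come from B3LYP-D3(BJ)/def2-SVP for both kinds of energy, the harmonic frequencies from the same level; all barriers here come from one level, B3LYP-D3(BJ)/def2-SVP, in the gas phase; which barrier is the lower is said only for gaps over 1.0 kcal/mol; to get the zero-point-corrected energy, the harmonic vibrations' zero-point energy is added to the electronic energy.

For the hydrogen member the barrier in electronic energy is 14.1 kcal/mol, for the 4-fluorophenyl member it is 13.2 kcal/mol; at 0.9 kcal/mol apart the two are too close to call.

In the zero-point-corrected energy the calculation gives 15.6 kcal/mol for the hydrogen member and 14.2 kcal/mol for the 4-fluorophenyl member; the 4-fluorophenyl member's is the lower by 1.4 kcal/mol.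

With the change of the kind of energy the hydrogen member's barrier moves by +1.5 kcal/mol and the 4-fluorophenyl member's by +1.0 kcal/mol; the gap, the 4-fluorophenyl member's barrier less the hydrogen member's, goes from -0.9 kcal/mol to -1.4 kcal/mol: a move of 0.5 kcal/mol.

Taking the counted pairs of the class together, 781 pairs of 884 reactions, the median size of a barrier's move is 0.8 kcal/mol, that of a gap's move 0.2 kcal/mol; 0.4 kcal/mol or less holds for eight of ten gaps; where the gap is called in electronic energy, in 445 pairs, the order holds in the zero-point-corrected energy in 422, turns in none and is too close to call in 23; this pair is one of those counted.

For a further pair of this class, the gap in the zero-point-corrected energy is estimated as the gap in electronic energy, plus or minus 0.4 kcal/mol in eight cases of ten; a single barrier is another matter: its median move, 0.8 kcal/mol, is at least twice the gap's, 0.2 kcal/mol; these numbers leave aside how near the harmonic treatment comes to the truth.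

Worked on this pair: a move of 0.5 kcal/mol, beyond the 0.4 kcal/mol that eight of ten keep; and an order that cannot be called in electronic energy is called in the zero-point-corrected energy: the lower barrier is the 4-fluorophenyl member's.

How often such an estimate holds was counted on some computed cases of the class; for further cases it may hold less often.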